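Start at the reactant end of the path, with every bond as drawn: `C/[CH:7]=[N+:9](/C)[O-:3].C[C:8](C)=[CH:5]OC(F)(F)F>>C[C@@H:7]1[N:9](C)[O:3][C@@H:5](OC(F)(F)F)[C:8]1(C)C`.

The step drawn here, read from left to right, is a 1,3-dipolar cycloaddition of a nitrone to an alkene.

Read the nitrone on the left atom by atom. C7 carries one methyl group and one hydrogen and stands doubly bonded to N9. N9 carries another methyl group and O3, and the formal charges sit on these two atoms: plus on N9, minus on O3. In the alkene on the right, C8 carries two methyl groups and stands doubly bonded to C5, which carries one hydrogen and the trifluoromethoxy group, attached through its oxygen.

The product as drawn holds a five-membered ring and carries no formal charge. Its ring runs C7, N9, O3, C5, C8. The nitrone brings in the three atoms C7, N9 and O3, and the alkene brings in C8 and C5. Two bonds form: C7-C8 and O3-C5. C7-N9 drops to a single bond, and so does C8-C5. In the drawn product, C5 is bonded to two oxygens, O3 and the oxygen of the trifluoromethoxy group, and C8 is a ring carbon that keeps both methyl groups. The path followed here is the endo path, with the trifluoromethoxy group as the reference group.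

Two conventions hold from here on. What follows is electronic energy at B3LYP-D3(BJ)/def2-SVP in the gas phase, with each barrier counted from the complex of the two partners, wherever nothing else is named. Likewise, the bond orders are of Wiberg's kind, in the IAO basis and the charges are IAO charges.

Where on the path does the transition state lie? The transition state comes at 45% of the stretch of the path in which the bonds change. The atoms to watch at this place are the pairs C7 with C8 and O3 with C5. 45% of the way along the stretch of the path in which the bonds change, the electronic energy at B3LYP-D3(BJ)/def2-SVP in the gas phase lies 22.2 kcal/mol above the complex of the two partners; C7-C8 measures 2.23 Å (bond order 0.38), O3-C5 measures 2.06 Å (0.37).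

How high is the barrier of this step? The calculation finds a barrier that comes to 22.2 kcal/mol above the complex of the two partners, in electronic energy at B3LYP-D3(BJ)/def2-SVP in the gas phase. Beside it stands a barrier that comes to 26.8 kcal/mol above the complex of the two partners, in electronic energy at ωB97M-V/def2-TZVP//B3LYP-D3(BJ)/def2-SVP in the gas phase.

How far have the two forming bonds come at the transition state? At the transition state the two forming bonds stand, on average, at 38% of their change in bond order; under 40% counts as early and over 60% as late, so it is early; the per cent of the stretch measures something else, the place on the way. As for the course of the path, along the path the bonds change in one stage.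

Look again at C7-C8 and O3-C5, now on the product side of the transition state. 99% of the way along the stretch of the path in which the bonds change, the electronic energy at B3LYP-D3(BJ)/def2-SVP in the gas phase lies 14.9 kcal/mol below the complex of the two partners; C7-C8 measures 1.64 Å (bond order 0.92), O3-C5 measures 1.47 Å (0.95).

From the point at 99% of that stretch the energy has 10.6 kcal/mol yet to fall to the minimum at the product end of the path. For the step as drawn, the calculation returns a reaction energy that comes to -25.5 kcal/mol between the minima at the two ends of the path, in electronic energy at B3LYP-D3(BJ)/def2-SVP in the gas phase.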